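Seeing `C/[N:8]=[C:4](C)/[CH:6]=[C:5](/c1ccco1)[CH3:3]>>C[NH:8]/[C:4](C)=[CH:6]\[C:5](c1ccco1)=[CH2:3]`, the forecaster thought straight away of the run of unsaturation along the chain between the methyl carbon and the imine nitrogen. Anyone can read that chain off the drawing. C3 is a methyl carbon on C5, C5 is doubled to C6, C6 is joined to C4, and C4 is doubled to N8. C5 also carries a furan ring, C4 carries a methyl group, and N8 carries another methyl group. Between the two drawings H3 moves from C3 to N8: H3-N8 forms and H3-C3 breaks. The rest of the chain is redrawn one position over: C3-C5 rises to a double bond, C6-C4 rises to a double bond, C5-C6 drops to a single bond and C4-N8 drops to a single bond. The step drawn here, read from left to right, is a [1,5] sigmatropic shift of hydrogen from a methyl group, cis to the imine carbon and facing the lone pair of nitrogen, to the nitrogen of a 1-azadiene, giving a dienamine.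

The forecaster reasoned that the chain would have to fold up with H3 bonded in part to both ends at once. It thought that this demand would make the shift slow. The forecaster argued that nitrogen at the receiving end would help somewhat because it would take up the hydrogen more readily than carbon. It reasoned that the nitrogen lone pair in the product would give some further help. The methyl group on N8 should do no harm to the approach of the hydrogen. The furan ring on C5 was thought to lower the barrier a little. The methyl group on C4 should have almost no say. The forecaster expected the product to keep roughly the conjugation of the reactant. It reasoned that this would put the transition state near the middle of the path. The forecaster expected H3 to sit slightly closer to N8 than to C3 there because a finished nitrogen-hydrogen bond would be shorter than a carbon-hydrogen one. The forecaster concluded with one figure for the barrier and one length for each of the two bonds to H3.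

The calculation takes over here. What follows is free energy (harmonic, 1 atm) at ωB97M-V/def2-TZVP on geometries from B3LYP-D3(BJ)/def2-SVP in the gas phase, with each barrier counted from the minimum at the reactant end of the path, wherever nothing else is named. In the calculation the move of H3 from C3 to N8 costs a 25.5 kcal/mol barrier at ωB97M-V/def2-TZVP//B3LYP-D3(BJ)/def2-SVP in the gas phase, in free energy (harmonic, 1 atm), above the minimum at the reactant end of the path. The blind forecast of 32.0 kcal/mol for the barrier in free energy (harmonic, 1 atm) above the minimum at the reactant end of the path at ωB97M-V/def2-TZVP//B3LYP-D3(BJ)/def2-SVP in the gas phase proved 6.5 kcal/mol too high. For the step as a whole the computed figure is a reaction energy of 5.6 kcal/mol at ωB97M-V/def2-TZVP//B3LYP-D3(BJ)/def2-SVP in the gas phase, in free energy (harmonic, 1 atm), between the minima at the two ends of the path.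

The optimised structure at the saddle point has a single imaginary frequency of 1757i cm-1. Of the stretching of the two forming and breaking bonds in the imaginary mode, H3-N8 makes up 52%.

Take the bond being broken. It starts with H3-C3 measuring 1.10 Å at the reactant end of the path and reaches H3-C3 measuring 1.40 Å at the transition state. The forecast of 1.42 Å for H3-C3 proved 0.02 Å too long, which counts as a hit. Now the bond being made. It ends with H3-N8 measuring 1.02 Å at the product end of the path, and the saddle point has H3-N8 measuring 1.31 Å at the transition state. The forecast of 1.32 Å for H3-N8 proved 0.01 Å too long, which counts as a hit.

Next come the charges and the question of how far each bond has come. Bond orders are Wiberg bond orders in the IAO basis and charges are IAO charges, at B3LYP-D3(BJ)/def2-SVP. The moving atom appears as H3 with a charge of 0.16 e at the reactant end of the path and as H3 with a charge of 0.21 e at the transition state. The carbon it leaves appears as C3 with a charge of -0.38 e at the reactant end of the path and as C3 with a charge of -0.47 e at the transition state. The nitrogen it reaches appears as N8 with a charge of -0.31 e at the reactant end of the path and as N8 with a charge of -0.28 e at the transition state.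

The two bonds to the moving atom show an H3-C3 bond order of 0.44 and an H3-N8 bond order of 0.45. Two bonds of the chain show a C3-C5 bond order of 1.27 and a C6-C4 bond order of 1.32. The remaining two show a C5-C6 bond order of 1.41 and a C4-N8 bond order of 1.50. Along the path the bonds change in one stage. H3-C3 has made 54% of its change in bond order at the transition state, and H3-N8 has made 51% of its change in bond order. H3-C3 and H3-N8 are about equally far along at the transition state. On average the two forming and breaking bonds stand at 52% of their change in bond order at the transition state. The blind forecast that the transition state would be central holds: the saddle point is central.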